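The problem is the rearrangement `CO[C:7]12[CH2:8]N[CH:9]1[CH2:6]2>>CO[C:7](=[CH2:6])[CH:9]1N[CH2:8]1`, in which one molecule gives one molecule. How high is the barrier, and what is the reaction energy? On the convention: energies are given in electronic energy at B3LYP-D3/TZVP in the gas phase, unless something else is named, and a barrier is counted from the reactant as the data set optimised it on its own. The saddle point and the energies, at B3LYP-D3/TZVP, come from the RGD1 data set, which assigned the saddle point to this reaction with a trained classifier and reports no path followed from it at a DFT level; ours, on the data set's geometries, are the bond orders and charges, at B3LYP-D3(BJ)/def2-SVP.

Which bonds change? In the reactant `CO[C:7]12[CH2:8]N[CH:9]1[CH2:6]2` a four-membered ring of C7, C8, nitrogen and C9 shares C7 and C9 with a three-membered ring whose third atom is C6. The methoxy group sits on C7. In the product `[CH2:6]=[C:7](OC)[CH:9]1[CH2:8]N1` C9, nitrogen and C8 make up a three-membered ring, and C7 stands outside it with its methoxy group and a terminal methylene, C6. So C9-C8 forms, C9-C6 breaks and C8-C7 breaks. C7-C6 rises to a double bond.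

What kind of transition state does that imply? The four reacting atoms C6, C7, C8 and C9 form a ring of four atoms at the saddle point. C8 is bonded to C7 in the reactant and to C9 in the product.

What would one expect from the structures alone? The forecaster pictured a shift of C8 between neighbouring carbons coupled to the opening of the carbocycle. It reasoned that the oxygen lone pair of the methoxy group would support positive character on C7, so that C8-C7 should be stretched a long distance at the saddle point. The forecaster thought that C8 would carry some negative charge as it leaves C7, and it reasoned that the neighbouring nitrogen would tolerate this charge only in part. The new bond C9-C8 was therefore expected to be only partly made.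

How far apart are the atoms at the saddle point? The calculation gives 2.18 Å for C9-C8 and 2.36 Å for C9-C6 and 2.05 Å for C8-C7 at the transition state. On the breaking bond to C7: the forecast of 2.05 Å for C8-C7 was exactly right, which counts as a hit. On the forming bond: the forecast of 2.25 Å for C9-C8 was 0.07 Å too long, which counts as a hit.

How much bonding goes with these distances? A word on the quantities: charges are IAO charges and bond orders are Wiberg bond orders in the IAO basis, at B3LYP-D3(BJ)/def2-SVP on the data set's geometries. The calculation gives a C8-C7 bond order of 0.54 at the transition state and a C9-C8 bond order of 0.12. For the ring bond that opens it gives a C9-C6 bond order of 0.36, and for the bond that becomes the alkene a C7-C6 bond order of 1.33. On the shares of change: C9-C6 has made 64% of its change in bond order, C8-C7 has made 44% of its change in bond order, and C9-C8 has made 12% of its change in bond order. The calculation also gives a synchronicity of 0.65 at the transition state.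

Where does the charge sit? The calculation puts 0.23 e on C7 at the transition state and -0.32 e on C8. The methylene carbon that is released from C9 carries -0.50 e on C6.

How high should the barrier be? The forecaster argued that bond breaking would be concentrated on a small, highly substituted framework. It expected that conjugation would give this saddle point limited help. The forecaster also reasoned that the opening of two small fused rings should keep the cost within bounds.

What does the calculation give for the climb? It gives a barrier in electronic energy at B3LYP-D3/TZVP in the gas phase (above the reactant as the data set optimised it on its own) that comes to 48.5 kcal/mol. On this energy: the blind forecast of 36.0 kcal/mol for the barrier in electronic energy at B3LYP-D3/TZVP in the gas phase (above the reactant as the data set optimised it on its own) was 12.5 kcal/mol too low.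

What separates the two sides? The calculation gives a reaction energy in electronic energy at B3LYP-D3/TZVP in the gas phase (between the molecules of the two sides, each as the data set optimised it on its own) that comes to -21.0 kcal/mol. For the way back it gives a reverse barrier in electronic energy at B3LYP-D3/TZVP in the gas phase (above the product as the data set optimised it on its own) that comes to 69.5 kcal/mol.

Answer: a barrier of 48.5 kcal/mol in electronic energy at B3LYP-D3/TZVP in the gas phase (above the reactant as the data set optimised it on its own); a reaction energy of -21.0 kcal/mol in electronic energy at B3LYP-D3/TZVP in the gas phase (between the molecules of the two sides, each as the data set optimised it on its own).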